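`C/[N+:3]([CH2-:7])=[CH:9]\C#N.C[CH:2]=[CH2:4]>>C[N:3]1[CH2:7][C@@H:2](C)[CH2:4][C@@H:9]1C#N`

`C/[N+:3]([CH2-:7])=[CH:9]\C#N.FC(F)(F)C(F)(F)[CH:2]=[CH2:4]>>C[N:3]1[CH2:7][C@@H:2](C(F)(F)C(F)(F)F)[CH2:4][C@@H:9]1C#N`

One class holds both reactions shown: taken from left to right as drawn, either one is a 1,3-dipolar cycloaddition of an azomethine ylide to an alkene.

The single change between the two reactions is the group on C2 of the alkene: the methyl member has a methyl group there, and the pentafluoroethyl member has a pentafluoroethyl group, whose carbon bonded to C2 bears two fluorine atoms and a trifluoromethyl group. The left-hand side of each reaction holds two separate molecules, the azomethine ylide and the alkene. The ylide is an open chain of C7, N3 and C9: C7 is a methylene end with a formal negative charge, N3 has a formal positive charge, and C9 carries the cyano group and is joined to N3 by a double bond. The alkene has a C4-C2 double bond, with C4 as its methylene end. The right-hand side of each reaction holds one molecule, a saturated five-membered ring closed through N3, C7, C2, C4 and C9. Two bonds are new in this ring: C9-C4 forms, and C7-C2 forms. The C4-C2 double bond drops to a single bond. The double bond between the nitrogen and the cyano-bearing carbon of the ylide is a single bond in the ring, and the two formal charges are gone. The changed group stands directly on C2, an atom whose bonds change: on the left-hand side C2 is a carbon of the double bond, and on the right-hand side it is a ring carbon bonded to C7 and C4.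

Lower means more negative or less positive, and a lower member is named only where the two differ by more than 1.0 kcal/mol; what is compared throughout is the reaction energy at B3LYP-D3(BJ)/def2-SVP in the gas phase; both reaction energies are defined alike: the difference between the separate, relaxed molecules of the two sides, with the left-hand side subtracted; the four numbers rest on the structures optimised at B3LYP-D3(BJ)/def2-SVP, on which the harmonic frequencies are computed at the same level; the zero-point-corrected energy of a molecule is its electronic energy together with what its harmonic vibrations hold at absolute zero. The methyl member has a reaction energy of -56.7 kcal/mol in electronic energy, the pentafluoroethyl member one of -60.4 kcal/mol: a difference of 3.7 kcal/mol, and the pentafluoroethyl member lies lower. For the reaction energy in the zero-point-corrected energy the calculation returns -51.3 kcal/mol for the methyl member and -55.1 kcal/mol for the pentafluoroethyl member; the difference comes to 3.8 kcal/mol, and the lower value belongs to the pentafluoroethyl member. Run the pentafluoroethyl member's reaction forwards and the methyl member's backwards, on paper: the energy of that exchange is the pentafluoroethyl member's reaction energy less the methyl member's. The step from electronic energy to the zero-point-corrected energy changes the reaction energy of the methyl member by +5.4 kcal/mol and that of the pentafluoroethyl member by +5.3 kcal/mol; the difference between the two changes by 0.1 kcal/mol, from -3.7 kcal/mol to -3.8 kcal/mol. From 354 reactions of this class 381 pairs were formed and counted: this change of the kind of energy shifts a reaction energy by 5.2 kcal/mol and the difference within a pair by 0.3 kcal/mol, median sizes; in eight pairs out of ten the difference changes by at most 0.6 kcal/mol; ranking is possible in electronic energy for 298 pairs: in the zero-point-corrected energy the ranking comes out the same in 289, opposite in none, too close to call in 9; this pair is part of that count. On a further pair from this class, the difference in the zero-point-corrected energy can be put equal to the one in electronic energy, a rule that is off by 0.6 kcal/mol or less eight times out of ten; the lower member stays the lower in 289 of 298 pairs that can be ranked; single reaction energies are shifted at least twice as much, 5.2 kcal/mol against 0.3 kcal/mol in the median; the accuracy of the harmonic treatment is not what these counts test. This pair's own difference changes by 0.1 kcal/mol between the two settings, within the rule's 0.6 kcal/mol; the pentafluoroethyl member stays the lower member, in electronic energy and in the zero-point-corrected energy.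

How often such an estimate holds was counted on some computed cases of the class; for further cases it may hold less often.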